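The forecaster could see the drawn structures and the bonds that change, and it could see no number from any calculation. What it could not see was the height of the barrier or the length of any bond at the transition state.

The step as drawn is `c1(Cl)ccc(Cn2cn[c:1]3c2cc(C)[c:8]([cH:4]3)[O:7][C:5](C)(C)[CH:10]=[CH2:9])cc1>>[CH:10]([CH2:9][C@@H:4]1[c:1]2ncn(c2C=C([C:8]1=[O:7])C)Cc1ccc(Cl)cc1)=[C:5](C)C`. What happens here is a Claisen rearrangement of an allyl aryl ether.

What can anyone read off these structures? In the reactant O7 joins the ring carbon C8 to C5, and C5 carries two methyl groups and a vinyl group made of C10 and C9. C4 is the ring carbon next to C8, and it bears a hydrogen. The six-membered ring is fused to an imidazole ring, whose nitrogen carries a chlorobenzyl group. In the product C9 is bonded to C4, C5 and O7 are no longer bonded, and O7 is a carbonyl oxygen on C8. One bond forms, C9-C4, and one breaks, C5-O7. Across the drawn structures C9-C10 becomes single and C10-C5 becomes double.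

The forecaster reasoned that the main cost would be giving up the aromatic six-membered ring. It reasoned that the tertiary carbon C5 should weaken C5-O7 and that two methyl groups should stabilise the departing allyl fragment. The forecaster thought that the fused imidazole ring would make this loss cheaper than in a plain benzene ring. It concluded that these features should bring the barrier below that of the parent process. The forecaster expected a dissociative transition state, with C5-O7 strongly stretched because the tertiary centre should favour extensive cleavage. It reasoned that the forming C9-C4 bond should be slightly longer than that.

What has to be known to test this? The barrier and the two lengths, and also where the numbers come from.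

OrbMol v2 (a neural network potential) provided both energies and geometries. Throughout, barriers count from the minimum at the start of the path, as gas-phase electronic energy, if nothing else is said.

How high is the step? The calculation arrives at a barrier of 30.8 kcal/mol. The blind forecast of 29.0 kcal/mol for the barrier came out 1.8 kcal/mol too low. The barrier comes from a single starting conformer.

What of the balance between the two sides? Next comes a reaction energy that comes to 0.3 kcal/mol from one end of the path to the other.

How far has each bond changed at the saddle point? Wiberg bond orders come from GFN2-xTB. The two bonds drawn as forming and breaking appear as C9-C4 with a bond order of 0.33 at the saddle and C5-O7 with a bond order of 0.30. Inside the six-membered ring the same picture has C8-C4 with a bond order of 1.23 and C4-C1 with a bond order of 1.21. The chain shows C10-C5 with a bond order of 1.38 and C9-C10 with a bond order of 1.50. The oxygen carries O7-C8 with a bond order of 1.43.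

Now the lengths, taking the breaking bond next. The optimised reactant has a C5-O7 length of 1.45 Å at the reactant end, and the saddle point has C5-O7 measuring 2.08 Å at the transition state. The forecast of 2.40 Å for C5-O7 turned out 0.32 Å too long.

That leaves the forming bond. The product has C9-C4 at 1.56 Å at the product end of the path, and the saddle point has a C9-C4 distance of 2.18 Å at the transition state. The guess of 2.50 Å for C9-C4 lay 0.32 Å too long. The potential mimics ωB97M-V in def2-TZVPD. To match DFT on similar steps, the energy of the saddle point was lowered by three tenths of a kcal/mol.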